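Start with what both reactions share. The partner is `C=S` in each, its carbon-sulfur double bond meeting a chain of carbon, nitrogen and oxygen, and each reaction ends in a five-membered ring. Drawn with labels, the hydrogen member runs `[CH:7]#[N+:9][O-:6].[CH2:8]=[S:4]>>[CH:7]1=[N:9][O:6][CH2:8][S:4]1`. Two bonds form, C7-S4 and O6-C8, and S4-C8 drops to a single bond. C7-N9, drawn triple on the left, is drawn double on the right.

What differs is one group. The hydrogen on C7 gives way to a methyl group in `C[C:7]#[N+:9][O-:6]`, and the product becomes `C[C:7]1=[N:9][O:6][CH2:8][S:4]1`. The group sits directly on a reacting atom. C7 gains a bond, C7-S4.

A sceptic has to know several things before saying anything about this group. Does the barrier move at all, and in which direction? What does each transition state look like? Where does each reaction end?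

For the barrier, the terms of the energy have to be fixed: what follows is electronic energy at ωB97M-V/def2-TZVP on geometries from B3LYP-D3(BJ)/def2-SVP in the gas phase wherever nothing else is named, with each barrier counted from the separated molecules. On those terms, going from the hydrogen member to the methyl member lowers the barrier in electronic energy above the separated molecules at ωB97M-V/def2-TZVP//B3LYP-D3(BJ)/def2-SVP in the gas phase by 2.5 kcal/mol, from 3.4 kcal/mol to 0.9 kcal/mol.

Next come the bonds at each saddle point, and for these a measure has to be named: the bond orders are of Wiberg's kind, in the IAO basis, at B3LYP-D3(BJ)/def2-SVP. The methyl group stands on C7, and the bond to ask about at that atom is C7-S4. How much of its change has it made in each member, how much has the other new bond, O6-C8, made, and what is the mean of the two? The two members are about the same in the mean share of their change in bond order that the two forming bonds have made, the share of its change in bond order that C7-S4 has made and the share of its change in bond order that O6-C8 has made, all at the transition state.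

Inside the methyl member, does one of the two new bonds stand in front? At the transition state of the methyl member, O6-C8 and C7-S4 are about equally far along. How evenly do the bonds change in each member? The hydrogen member shows a synchronicity of 0.94 at the transition state of the hydrogen member, and the methyl member shows a synchronicity of 0.99 at the transition state of the methyl member. Where on the path do the saddle points stand? The transition state is early in both members.

Where does each step end, once the ring is closed? The reaction energy in electronic energy between the separate, relaxed molecules of the two sides at ωB97M-V/def2-TZVP//B3LYP-D3(BJ)/def2-SVP in the gas phase for the hydrogen member, -49.9 kcal/mol, and that for the methyl member, -50.2 kcal/mol, are about the same.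

One check remains. What do the two barriers come to with the method that supplied the geometries? The barrier in electronic energy above the separated molecules at B3LYP-D3(BJ)/def2-SVP in the gas phase for the methyl member, -2.1 kcal/mol, is lower than that for the hydrogen member, 0.1 kcal/mol.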